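How high is the climb for this step, and what does its transition state look like: `N#CC[N:9]=[N+:7]=[N-:3].C[C:8](C)=[CH:5]C1OCCO1>>C[C:8]1(C)[N:3]=[N:7][N:9](CC#N)[C@@H:5]1C1OCCO1`?

A forecaster with only the structures in view would think first that both new bonds should form in one transition state. The step drawn here, read from left to right, is a 1,3-dipolar cycloaddition of an azide to an alkene. Partner A is `N#CC[N:9]=[N+:7]=[N-:3]`, which bears N3, N7 and N9, and partner B is `C[C:8](C)=[CH:5]C1OCCO1`, which bears C5 and C8.

Let us read the drawing together before anything else, and keep the labels in front of us. N9 is the azide nitrogen that carries the cyanomethyl group, N7 is the middle nitrogen, and N3 is the terminal one. In the other molecule, C5 carries the dioxolane ring and one hydrogen, while C8 carries two methyl groups. N9-C5 forms and N3-C8 forms, so a ring of five atoms closes, made of N3, N7, N9, C5 and C8. N9-N7 drops to a single bond, and C5-C8 drops to a single bond. All of that can be read straight off the paper.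

Now comes the part that takes judgement, so follow the forecaster through it. The forecaster reasoned that the two methyl groups should make C8 the more nucleophilic end of the double bond, a premise that is probably mistaken, since in the usual picture they make C5 the more nucleophilic end. It reasoned from that premise that C8 would then be matched to N3, the electrophilic end of the azide. The forecaster argued that the two methyl groups should also make C8 harder for N3 to approach. It expected these two effects to oppose each other. It expected N3-C8 to be the longer of the two forming bonds at the transition state.

Then the forecaster turned to the height of the climb. The forecaster reasoned that neither partner had a strong activating group, so that the electronic part should be ordinary for an azide meeting a simple alkene. It argued that joining two molecules into one ring should add an entropy penalty to the free energy. For the look of the transition state, it pictured both distances well short of separated fragments yet far from final bond lengths. The forecaster concluded that the transition state should be central.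

Everything up to here was reading and reasoning. Now we can open the calculation and take one question at a time, beginning with the geometry.

Look at the new bond to C5. The optimised path has N9-C5 measuring 1.46 Å at the product end of the path and N9-C5 measuring 2.19 Å at the transition state. The forecast of 2.18 Å for N9-C5 proved 0.01 Å too short, which counts as a hit.

Now move across the ring to the new bond to C8. On this side the calculation has N3-C8 measuring 1.50 Å at the product end of the path and N3-C8 measuring 2.21 Å at the transition state. The forecast of 2.28 Å for N3-C8 proved 0.07 Å too long, which counts as a hit. Side by side, N9-C5 at the transition state, 2.19 Å, and N3-C8, 2.21 Å, are about the same.

How far have the two bonds come? We need one definition for that: by bond order is meant the Wiberg bond order in the IAO basis, by charge the IAO charge, at B3LYP-D3(BJ)/def2-SVP. The saddle point shows N9-C5 with a bond order of 0.29 at the transition state and N3-C8 with a bond order of 0.30. N9-C5 has made 30% of its change in bond order, and N3-C8 has made 32% of its change in bond order. On average the two forming bonds stand at 31% of their change in bond order. The blind forecast that the transition state would be central does not hold: this is an early transition state.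

Inside the partners, the same structure has N9-N7 with a bond order of 1.39 at the transition state, C5-C8 with a bond order of 1.52 and N7-N3 with a bond order of 2.14.

Next we come to energies, and here is the convention for them: unless something else is named, barriers are counted from the separated molecules and given in free energy (harmonic, 1 M), in the gas phase, at ωB97M-V/def2-TZVP//B3LYP-D3(BJ)/def2-SVP.

Which way does electron density move between the partners? Start with the frontier orbitals. The gap from the HOMO of partner A to the LUMO of partner B at B3LYP-D3(BJ)/def2-SVP, 8.1 eV, is larger than the gap from the HOMO of partner B to the LUMO of partner A at B3LYP-D3(BJ)/def2-SVP, 5.1 eV. At the saddle point itself, partner A has taken up 0.08 e of charge at the transition state, and partner B has given up 0.08 e of charge at the transition state.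

What does it cost to bend the two molecules into shape? The electronic distortion energy of partner B at B3LYP-D3(BJ)/def2-SVP in the gas phase, 7.5 kcal/mol, is smaller than that of partner A, 21.0 kcal/mol. Now bring the partners into contact and count the whole balance. The 21.0 kcal/mol of electronic energy to distort partner A, the 7.5 kcal/mol of electronic energy to distort partner B and the electronic interaction energy of -19.8 kcal/mol between them add up to the barrier of 8.7 kcal/mol in electronic energy above the separated molecules at B3LYP-D3(BJ)/def2-SVP in the gas phase.

For the step as drawn, from one side to the other, the calculation has a reaction energy of -22.3 kcal/mol at ωB97M-V/def2-TZVP//B3LYP-D3(BJ)/def2-SVP in the gas phase, in free energy (harmonic, 1 M), between the separate, relaxed molecules of the two sides.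

That leaves the height you asked about, which comes out as a 28.6 kcal/mol barrier at ωB97M-V/def2-TZVP//B3LYP-D3(BJ)/def2-SVP in the gas phase, in free energy (harmonic, 1 M), above the separated molecules. The blind forecast of 28.0 kcal/mol for the barrier in free energy (harmonic, 1 M) above the separated molecules at ωB97M-V/def2-TZVP//B3LYP-D3(BJ)/def2-SVP in the gas phase proved 0.6 kcal/mol too low, which counts as a hit.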